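`Cl[Si:3]Cl.COc1ccccc1[SiH:4](C)C`

Two silicon atoms are the reacting centres in this case, and the drawn structures name what surrounds each of them. Si3 in `Cl[Si:3]Cl` carries two chlorine atoms and has no further bond as drawn. Si4 in `COc1ccccc1[SiH:4](C)C` carries two methyl groups, the hydrogen H4 and a six-membered benzene ring, and the ring carbon next to the one bonded to Si4 bears a methoxy group. The reaction as drawn is `Cl[Si:3]Cl.COc1ccccc1[SiH:4](C)C>>COc1ccccc1[Si:4](C)(C)[SiH:3](Cl)Cl`. As drawn, from left to right, this step is an insertion of a silylene into the Si-H bond of a hydrosilane.

Reading the two sides against each other, Si3-Si4 forms, Si3-H4 forms and Si4-H4 breaks: two bonds form and one breaks. H4 is the one atom that changes its silicon partner. Si3 has two drawn bonds on the left and four on the right, to its two chlorine atoms, to the former H4 and to Si4. Si4 has four bonds on both sides, and the neighbour that differs is H4 on one side and Si3 on the other. No bond to chlorine, to a methyl group or to the ring changes, and the methoxy group stays as drawn. The structures stop there: the height of the path, the place of its saddle point and the state of the three bonds at that point cannot be read off them.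

For what comes next, energies are given in electronic energy at B3LYP-D3(BJ)/def2-SVP in the gas phase and a barrier is counted from the complex of the two partners, unless something else is named. The bond orders are of Wiberg's kind, in the IAO basis. The path runs in one stage. The atoms to look at are Si3, Si4 and H4. In the calculation, once 3% of the stretch of the path in which the bonds change lies behind, the electronic energy at B3LYP-D3(BJ)/def2-SVP in the gas phase has come to 5.1 kcal/mol above the complex of the two partners; Si3-Si4 measures 3.00 Å (bond order 0.14), Si3-H4 measures 1.80 Å (0.31), Si4-H4 measures 1.53 Å (0.62).

Where does the transition state lie? The calculation finds that the transition state comes at 66% of the stretch of the path in which the bonds change. How high does it stand? The calculation gives a barrier of 22.6 kcal/mol at B3LYP-D3(BJ)/def2-SVP in the gas phase, in electronic energy, above the complex of the two partners. Beside it stands a barrier of 18.8 kcal/mol at ωB97M-V/def2-TZVP//B3LYP-D3(BJ)/def2-SVP in the gas phase, in electronic energy, above the complex of the two partners. Which lengths and bond orders do Si3-Si4, Si3-H4 and Si4-H4 have at the transition state? In the computed path, once 66% of the stretch of the path in which the bonds change lies behind, the electronic energy at B3LYP-D3(BJ)/def2-SVP in the gas phase has come to 22.6 kcal/mol above the complex of the two partners; Si3-Si4 measures 2.44 Å (bond order 0.57), Si3-H4 measures 1.65 Å (0.64), Si4-H4 measures 1.81 Å (0.28).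

From the point at 66% of that stretch the energy has 49.6 kcal/mol yet to fall to the minimum at the product end of the path. The step has a reaction energy of -27.0 kcal/mol at B3LYP-D3(BJ)/def2-SVP in the gas phase, in electronic energy, between the minima at the two ends of the path.

How is the transition state to be placed between early and late, by the bond orders of the three changing bonds? Early or late is judged here by the bond orders: on average the three forming and breaking bonds have come 59% of their way at the transition state (early under 40%, late over 60%), which makes it central; the place on the way, in per cent of the stretch, is a second measure.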